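`C=C[C:9]#[N+:7][O-:6].C/[N:4]=[CH:2]/CC(F)F>>C=C[C:9]1=[N:7][O:6][C@H:2](CC(F)F)[N:4]1C`

`C[C:9]#[N+:7][O-:6].C/[N:4]=[CH:2]/CC(F)F>>C[C:9]1=[N:7][O:6][C@H:2](CC(F)F)[N:4]1C`

The pair shown is made of two reactions of a single class: each time, from left to right as drawn, a 1,3-dipolar cycloaddition of a nitrile oxide to an imine.

The vinyl member and the methyl member start from the same imine, with N4 double-bonded to C2, a methyl group on N4 and a difluoroethyl chain on C2. In each, the left-hand side is two separate molecules: that imine and a nitrile oxide, whose chain of C9, N7 and O6 has a triple bond between C9 and N7, a positive charge on N7 and a negative charge on O6. The right-hand side of each is one molecule, a five-membered ring that runs C9, N7, O6, C2, N4 and back to C9. It has two bonds that the left-hand side lacks: C9-N4 and O6-C2 are both new. No pair of atoms loses its bond outright. C9-N7 is triple on the left and double on the right, N4-C2 drops to a single bond, and the formal charges on N7 and O6 are gone. The one group that is changed stands on C9: a vinyl group in the vinyl member, a methyl group in the methyl member. On both sides of each reaction it sits directly on C9, an atom whose bonds change.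

Reaction energies are ranked with their signs, the more negative being the lower, and not ranked at 1.0 kcal/mol or less apart; the structures of reactants and products were optimised once, at B3LYP-D3(BJ)/def2-SVP, and their harmonic frequencies come from that level too; only the kind of energy changes; level and medium stay B3LYP-D3(BJ)/def2-SVP and the gas phase; for both members the reaction energy is taken between the separate, relaxed molecules of the two sides, right-hand side less left-hand side; the conditions behind a free energy are an ideal gas at 1 atm for each molecule, and 298.15 K; both reactions join two molecules into one; the entropy lost with the free motion of two molecules enters only the free energy, with a plus sign.

The vinyl member's reaction energy in electronic energy amounts to -40.1 kcal/mol, the methyl member's to -43.1 kcal/mol; the methyl member's reaction energy is the lower of the two, by 3.0 kcal/mol.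

Taken in free energy, the reaction energy is -22.1 kcal/mol in the vinyl member's case and -25.1 kcal/mol in the methyl member's; the two differ by 3.0 kcal/mol, with the methyl member the lower.

On paper, the methyl member's reaction forwards and the vinyl member's backwards add up to an exchange, whose energy is the methyl member's reaction energy less the vinyl member's.

The shifts from electronic energy to free energy are +18.0 kcal/mol (the vinyl member) and +18.0 kcal/mol (the methyl member); the difference is -3.0 kcal/mol both times: unchanged to the tenth.

In this class, where 81 pairs of 67 reactions are counted, the median shift of a reaction energy is 17.3 kcal/mol in size, the median change of a difference 0.8 kcal/mol; eight in ten differences change by 1.7 kcal/mol or less; 67 pairs can be ranked in electronic energy, and in free energy the ranking is unchanged in 58, reversed in none and lost, as too close, in 9; the pairs counted for the class include this pair.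

If a further pair from the class is to be judged, the difference in electronic energy is kept as the estimate in free energy, with 1.7 kcal/mol either way covering eight cases out of ten; of the 67 ranked pairs the ranking survives in 58; single reaction energies are shifted at least twice as much, 17.3 kcal/mol against 0.8 kcal/mol in the median; the counts compare one setting with the other and give no verdict on the harmonic treatment.

The rule holds exactly here: the difference is the same to the tenth at both settings; in electronic energy as in free energy, the lower reaction energy belongs to the methyl member.

How often such an estimate holds was counted on some computed cases of the class; for further cases it may hold less often.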